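The structures as drawn, `CC[N-:7]/[N+:8](C)=[N:3]/C.FC(F)[C:4]#[CH:6]>>CC[N:7]1[N:8](C)[N:3](C)[C:4](C(F)F)=[CH:6]1`, put an ethyl group on N7, a methyl group on N8 and a methyl group on N3. N7 bears the formal negative charge and N8 the formal positive charge, with a double bond between N8 and N3. In the alkyne, C4 bears a difluoromethyl group and C6 is the terminal carbon with its hydrogen.

The step drawn here, read from left to right, is a 1,3-dipolar cycloaddition of an azimine to an alkyne.

N3-C4 and N7-C6 are the new bonds, and they close a ring of five atoms that holds N3, N8, N7, C6 and C4. The drawn product has a single bond at N3-N8 and a double bond at C4-C6, and the formal charges of N7 and N8 are gone.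

From these structures the forecaster reasoned that the azimine would lie high in energy. The forecaster thought that its negative charge sat on a nitrogen with only alkyl substitution. It judged the dipole poorly stabilized and expected a small frontier gap toward the alkyne. The difluoromethyl group should lower the alkyne orbitals, and the forecaster took it to make C4 the more electrophilic carbon, which is probably mistaken, as such a group usually gives that role to the terminal carbon, C6. From its premise about C4, the forecaster reasoned that N7 bonding to C6 would run against the electronic choice. The forecaster expected a low barrier. For the energy of the whole step, the forecaster reasoned that two strong bonds from nitrogen to carbon would replace one alkyne pi bond and the charge-separated pi system of the dipole. It expected the charge separation to vanish. Three adjacent substituted nitrogens should bring some lone-pair repulsion. It concluded that the step should be strongly exothermic.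

The height of the climb comes first. The level is ωB97M-V/def2-TZVP//B3LYP-D3(BJ)/def2-SVP in the gas phase and the energies are given in electronic energy, unless something else is named; a barrier is counted from the separated molecules. The calculation finds a barrier in electronic energy above the separated molecules at ωB97M-V/def2-TZVP//B3LYP-D3(BJ)/def2-SVP in the gas phase that comes to 21.0 kcal/mol. The blind forecast of 9.0 kcal/mol for the barrier in electronic energy above the separated molecules at ωB97M-V/def2-TZVP//B3LYP-D3(BJ)/def2-SVP in the gas phase came out 12.0 kcal/mol too low.

That number is the bare electronic one, and the other kinds of energy start from the same saddle point and the same separated molecules. Zero-point energy brings the next entry, a barrier in electronic energy with zero-point energy above the separated molecules at ωB97M-V/def2-TZVP//B3LYP-D3(BJ)/def2-SVP in the gas phase that comes to 22.1 kcal/mol. For enthalpy the calculation has a barrier in enthalpy above the separated molecules at ωB97M-V/def2-TZVP//B3LYP-D3(BJ)/def2-SVP in the gas phase that comes to 21.7 kcal/mol.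

The free energy of activation is the difference in free energy between the saddle point and the separated molecules, the quantity on which a rate constant depends. The first free-energy entry is a barrier in free energy (harmonic, 1 atm) above the separated molecules at ωB97M-V/def2-TZVP//B3LYP-D3(BJ)/def2-SVP in the gas phase that comes to 34.7 kcal/mol. The treatment of the low modes enters with a barrier in free energy (low modes after Grimme, 1 atm) above the separated molecules at ωB97M-V/def2-TZVP//B3LYP-D3(BJ)/def2-SVP in the gas phase that comes to 35.5 kcal/mol. The standard state enters with a barrier in free energy (harmonic, 1 M) above the separated molecules at ωB97M-V/def2-TZVP//B3LYP-D3(BJ)/def2-SVP in the gas phase that comes to 32.8 kcal/mol. The last free-energy entry is a barrier in free energy (low modes after Grimme, 1 M) above the separated molecules at ωB97M-V/def2-TZVP//B3LYP-D3(BJ)/def2-SVP in the gas phase that comes to 33.6 kcal/mol.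

Beyond the saddle point the path reaches the ring `CCN1C=C(C(F)F)N(C)N1C`. The path has a reaction energy in electronic energy between the minima at the two ends of the path at B3LYP-D3(BJ)/def2-SVP in the gas phase that comes to -51.9 kcal/mol. The calculation yields a reaction energy in electronic energy between the minima at the two ends of the path at ωB97M-V/def2-TZVP//B3LYP-D3(BJ)/def2-SVP in the gas phase that comes to -53.1 kcal/mol. The step shows a reaction energy in electronic energy between the separate, relaxed molecules of the two sides at ωB97M-V/def2-TZVP//B3LYP-D3(BJ)/def2-SVP in the gas phase that comes to -58.4 kcal/mol. The blind forecast of -50.0 kcal/mol for the reaction energy in electronic energy between the separate, relaxed molecules of the two sides at ωB97M-V/def2-TZVP//B3LYP-D3(BJ)/def2-SVP in the gas phase came out 8.4 kcal/mol too high.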